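How high is the barrier for this ring closure, and how long are the two changing bonds at the transition state?

Let us begin with what the forecaster had in hand: the structures, the bonds that change, the level and the medium, and no number of the calculation. The reaction it saw was `C(CC[CH2:3][Br:8])[N:6](C)CC[C@@H](n1nncn1)c1cc2ccc(F)cc2cc1>>c1nnn([C@H](CC[N+:6]2(CCC[CH2:3]2)C)c2ccc3cc(ccc3c2)F)n1.[Br-:8]`. The reaction is a cyclisation in which an amine displaces bromide from its own chain. Look at the left side with care. N6 carries a methyl group, a chain bearing the fluoronaphthyl group and the tetrazole ring, and a four-carbon chain that ends in C3, which holds Br8. N6-C3 forms and C3-Br8 breaks. On the right side you can count a five-membered ring with a formal positive charge, and beside it a bromide anion.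

Now follow the reasoning from those drawings. The forecaster reasoned that charge separation would be the main cost, with two neutral ends becoming an ammonium centre and a bromide in the gas phase. It thought that attraction between the developing charges would help. The forecaster argued that the short tether would place the nitrogen well, even though the attack angle should bend away from a straight line. The forecaster judged the fluoronaphthyl group and the tetrazole ring too remote to have more than a small effect. For the geometry, the forecaster pictured a strongly polar and fairly late transition state. It reasoned that bromide would have to take up much of the charge, so C3-Br8 should be stretched beyond its normal length. The forecaster expected N6-C3 to be fairly advanced, given that late character and the constraint of the ring.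

Now we can turn to the numbers. Behind both geometries and energies stands OrbMol v2, a neural network potential. The measure is gas-phase electronic energy, from the minimum on the reactant side.

Take the height of the step. The calculation gives a barrier that comes to 26.0 kcal/mol. The blind forecast of 22.0 kcal/mol for the barrier turned out 4.0 kcal/mol too low. Next comes a 1.7 kcal/mol reaction energy from one end of the path to the other, where the products stay together as an ion pair. A single initial conformer stands behind the barrier.

Then the geometry, one bond at a time. The bond orders are Wiberg values, computed with GFN2-xTB. The new bond appears as N6-C3 with a bond order of 0.35 in the transition state, and the computed structure shows N6-C3 at 2.00 Å at the saddle. The guess of 2.05 Å for N6-C3 came out 0.05 Å too long. For comparison, the finished ring contains N6-C3 at 1.51 Å in the path's last minimum.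

Now the bond to bromine, which appears as C3-Br8 with a bond order of 0.52 in the transition state. For its length, the calculation finds C3-Br8 measuring 1.95 Å at the reactant end and C3-Br8 at 2.54 Å in the transition structure. The forecast of 2.60 Å for C3-Br8 ended up 0.06 Å too long. The potential was trained to match ωB97M-V/def2-TZVPD. The uphill reaction energy belongs to the gas phase. A polar solvent stabilises the ammonium and bromide ions, and there such a ring closure runs downhill.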